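`C[C:7](C)([C:2](O)=[O:3])[CH2:5]N`

Two methyl groups, a carboxyl group and an aminomethyl arm sit on C7 in `C[C:7](C)([C:2](O)=[O:3])[CH2:5]N>>C[C:7]1(C)[O:3][C:2]1(O)[CH2:5]N`. The carboxyl carbon C2 holds a hydroxyl group and the carbonyl oxygen O3, and the methylene carbon C5 holds a primary amino group. A carbon-carbon bond forms, a carbon-oxygen bond forms, a carbon-carbon bond breaks and a carbon-oxygen double bond becomes a single bond: this pattern the step shares with the other members of its class, steps that start from one molecule, all from two public data sets, all recomputed alike. For the class it counts which bonds change and which of them share an atom, nothing else in the molecule; no member has more than 10 non-hydrogen atoms.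

Which bonds change between these atoms? The arm shifts across: C7-C5 breaks and C5-C2 forms, placing the methylene carbon on the neighbouring carboxyl carbon. The carbonyl oxygen is the other partner: C7-O3 forms and C2-O3 drops to a single bond.

How are the reacting atoms arranged at the saddle point? C2, O3, C7 and C5 form a ring of four atoms there.

What is new in the product, `C[C:7]1(C)[O:3][C:2]1(O)[CH2:5]N`? It holds an epoxide, a three-membered ring of C7, O3 and C2, where the carboxyl group stood. C7 now bears O3 in place of the arm. C2 now bears the ring oxygen by a single bond, its hydroxyl group and the arm with its amino group.

Electronic energies in the gas phase, barriers from the minimum at the reactant end of the path; both levels on geometries from B3LYP-D3(BJ)/def2-SVP. The barrier of this step: 84.2 kcal/mol at M06-2X/def2-TZVP; 83.1 kcal/mol at ωB97M-V/def2-TZVP; the move, -1.1 kcal/mol. Eight of ten of the 119 steps of its class computed alike show a move between -1.3 kcal/mol and +2.0 kcal/mol, with a median of +0.6 kcal/mol: this step lies inside that span. The class moves by +0.6 kcal/mol in the median, by less than its allowance; on a single step the median may help or not; for a next step of this class computed alike, add the class's median to its barrier at M06-2X/def2-TZVP and allow 1.9 kcal/mol either way for the barrier at ωB97M-V/def2-TZVP: of the steps counted, eight of ten or more bear that out. With nothing added this step's barriers at M06-2X/def2-TZVP and at ωB97M-V/def2-TZVP lie 1.1 kcal/mol apart; the class's median added gives a sum of 84.8 kcal/mol, 1.7 kcal/mol away: within the allowance; on this step the median added makes the miss larger, not smaller. This step belongs to the 119 steps counted.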